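`CC(=O)c1ccc([C:1](=[O:2])[SiH3:3])cc1`

The question is which bonds change in this step, what each reacting atom bears in the product, and how high the barrier of the step stands. The reacting carbon C1 carries three groups as drawn: O2 through a double bond, the silyl group through Si3, and a benzene ring through a single bond. The reaction is `CC(=O)c1ccc([C:1](=[O:2])[SiH3:3])cc1>>CC(=O)c1ccc([C:1][O:2][SiH3:3])cc1`. As drawn, from left to right, this step is a 1,2-shift of silicon from carbon to oxygen in an acylsilane. One molecule stands on each side of the arrow, and both sides hold the same atoms. The benzene ring bears two substituents para to each other: the carbon C1 with its groups, and an acetyl group. That acetyl group carries no label, and its carbonyl and its methyl group are drawn alike on both sides. The reactant therefore holds two carbonyl groups on one ring, and only the one made of C1 and O2 also bears silicon. In the reactant O2 is bound to C1 alone, and Si3 bears three hydrogens besides C1. Three bonds change among these three labelled atoms. Si3-O2 forms. Si3-C1 breaks. C1-O2 drops to a single bond. The silyl group keeps its three hydrogens, and the ring stays attached to C1. What is new in the product is the bridge through O2: this oxygen now bears C1 and Si3 by single bonds, while C1 bears just the ring and O2, with no hydrogen and no formal charge drawn. The geometries come from B3LYP-D3(BJ)/def2-SVP; the barriers, electronic energies in the gas phase, count from the reactant at its lowest located minimum. At M06-2X/def2-TZVP this step's barrier is 29.1 kcal/mol, at ωB97M-V/def2-TZVP 29.0 kcal/mol: a move by -0.1 kcal/mol. Of its class 43 steps are computed alike: for them that move has a median of -0.2 kcal/mol, and eight of ten lie between -0.5 kcal/mol and 0.0 kcal/mol: this step lies inside that span. The class's median move, -0.2 kcal/mol, is small: what counts on a next step of this class computed alike is the allowance: the barrier at M06-2X/def2-TZVP with the median added came within 0.3 kcal/mol of the barrier at ωB97M-V/def2-TZVP in eight of ten or more of these steps. For this step the sum is 28.9 kcal/mol and the barrier at ωB97M-V/def2-TZVP 29.0 kcal/mol: 0.1 kcal/mol apart, within the allowance; without the median added the miss is 0.1 kcal/mol; this step is one of the 43 steps counted.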